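The forecaster in this case saw the structures, the bonds that change, the level, the medium and the question put to it; it saw no number of the calculation. The step as drawn is `[CH2:3]=[S+:2][O-:6].FC(F)[C:4]1=[CH:9]CCC1>>FC(F)[C@:4]12CCC[C@H:9]1[CH2:3][S:2][O:6]2`. As drawn, from left to right, this step is a 1,3-dipolar cycloaddition of a sulfine (a thiocarbonyl oxide) to an alkene. Partner A is `[CH2:3]=[S+:2][O-:6]`, which bears S2, C3 and O6, and partner B is `FC(F)[C:4]1=[CH:9]CCC1`, which bears C4 and C9.

Some things can be read directly from these drawings. S2 is the middle atom of partner A, with C3 and O6 at its two ends. In partner B, C4 carries the difluoromethyl group and C9 carries a hydrogen, and these two atoms share the double bond of a five-membered carbon ring. C3-C9 forms and O6-C4 forms, so a new five-membered ring of C3, S2, O6, C4 and C9 closes onto the old one.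

From there the discussion passes to inference. The forecaster reasoned that C3 would be the more nucleophilic and polarizable end of the dipole, and that O6 would be a hard, weakly bonding end; it was probably mistaken about the more nucleophilic end, which in a sulfine is usually taken to be the oxygen. It thought, probably mistakenly, that the difluoromethyl group would make C4 the more electrophilic alkene carbon; such a group usually has that effect on the far carbon, here C9. Following its own premise, the forecaster expected O6 to seek C4 electronically, but it reasoned that bonding to a carbon on its way to becoming quaternary would carry a cost. It expected C3-C9 to be the shorter of the two forming bonds at the transition state, with O6-C4 noticeably longer. The forecaster reasoned that a trisubstituted alkene and a small, relatively stabilized dipole would fix the barrier above the complex, and that the difluoromethyl group would partly offset the cost at C4 by lowering the alkene orbital energies. It expected a central transition state, since two bonds would form at once and a quaternary centre would arise.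

The calculation first settles the form of the path. Along the path the bonds change in one stage. The saddle point has a single imaginary frequency of 417i cm-1. Of the stretching of the two forming bonds in the imaginary mode, C3-C9 makes up 72%.

The geometry of that structure comes next. The optimised saddle point has C3-C9 measuring 2.21 Å at the transition state. The forecast of 2.18 Å for C3-C9 was 0.03 Å too short, which counts as a hit. At the oxygen end of the dipole the structure has O6-C4 measuring 2.25 Å. The forecast of 2.48 Å for O6-C4 was 0.23 Å too long. For comparison, the product has C3-C9 measuring 1.54 Å at the product end of the path and O6-C4 measuring 1.43 Å.

Lengths alone leave open how far the electronic reorganisation has gone, and bond orders address that question. Charges are IAO charges and bond orders are Wiberg bond orders in the IAO basis, at B3LYP-D3(BJ)/def2-SVP. The two new bonds carry a C3-C9 bond order of 0.39 at the transition state and an O6-C4 bond order of 0.25. Within the framework of the two partners the same structure has a C3-S2 bond order of 1.37, a C9-C4 bond order of 1.48 and an S2-O6 bond order of 1.16. Measured against the whole path, C3-C9 has made 38% of its change in bond order, and O6-C4 has made 26% of its change in bond order. The two forming bonds have made 32% of their change in bond order on average, and the pair has a synchronicity of 0.82 at the transition state. The blind forecast that the transition state would be central does not hold: the transition state is early.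

Two further quantities describe the electronic side of the encounter. Among the frontier orbitals of the partners, the gap from the HOMO of partner B to the LUMO of partner A at B3LYP-D3(BJ)/def2-SVP, 4.7 eV, is smaller than the gap from the HOMO of partner A to the LUMO of partner B at B3LYP-D3(BJ)/def2-SVP, 7.1 eV. On the flow of charge between them, partner B has given up 0.10 e of charge at the transition state, and partner A has taken up 0.10 e of charge at the transition state.

Energies remain. Barriers are counted from the complex of the two partners; unless something else is named they are given in electronic energy, in the gas phase, at ωB97M-V/def2-TZVP//B3LYP-D3(BJ)/def2-SVP. For the step from one end of the path to the other, the calculation finds a reaction energy in electronic energy between the minima at the two ends of the path at ωB97M-V/def2-TZVP//B3LYP-D3(BJ)/def2-SVP in the gas phase that comes to -34.6 kcal/mol. For the division of the climb into distortion and interaction, the 13.6 kcal/mol of electronic energy to distort partner A, the 8.5 kcal/mol of electronic energy to distort partner B and the electronic interaction energy of -17.0 kcal/mol between them add up to the barrier of 5.1 kcal/mol in electronic energy above the separated molecules at B3LYP-D3(BJ)/def2-SVP in the gas phase. The step as a whole comes with a barrier in electronic energy above the complex of the two partners at ωB97M-V/def2-TZVP//B3LYP-D3(BJ)/def2-SVP in the gas phase that comes to 21.5 kcal/mol. The blind forecast of 22.0 kcal/mol for the barrier in electronic energy above the complex of the two partners at ωB97M-V/def2-TZVP//B3LYP-D3(BJ)/def2-SVP in the gas phase was 0.5 kcal/mol too high, which counts as a hit.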